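How far does the barrier of this step shift between two kinds of calculation, does the step go with its class, and what do I allow for on a next step of that class?

Start with the drawing: `C[O:6][CH2:2][C@@:3](N)(O)[O:7]C>>C[O:6][C@@:3](N)(O)[CH2:2][O:7]C`. The methylene carbon C2 bears a methoxy group through O6, and its neighbour C3 bears another methoxy group through O7, with an amino group and a hydroxyl group beside it. In this step, as in every member of its class, two carbon-oxygen bonds form and two carbon-oxygen bonds break; the members are steps that start from one molecule, all from two public data sets and recomputed here. In the steps of one class the same bonds change and the same ones share an atom; the members have at most 9 non-hydrogen atoms.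

Let us go through the step patiently. The reactant is one open-chain molecule, and C3 is its stereocentre, bonded to four different groups: C2, the nitrogen, the hydroxyl oxygen and O7. C2-O6 and C3-O7 break, which takes each methoxy group off its carbon. C3-O6 and C2-O7 form, which gives each methoxy group the carbon that held the other one. At the saddle point the reacting atoms C2, O6, C3 and O7 form a ring of four atoms. In the product, C3 bears O6 and C2 bears O7. Without its labels, the product is the mirror image of the reactant.

Both barriers are electronic energies in the gas phase, counted from the minimum at the reactant end of the path, on geometries from B3LYP-D3(BJ)/def2-SVP. This step's barrier reads 84.2 kcal/mol at M06-2X/def2-TZVP and 79.9 kcal/mol at ωB97M-V/def2-TZVP, a move by -4.3 kcal/mol. In its class, 127 steps computed alike, the same change comes to -5.4 kcal/mol in the median and to between -6.3 kcal/mol and -3.8 kcal/mol in eight of ten: this step lies inside that span. For a next step of this class computed alike: add the class's median to the barrier at M06-2X/def2-TZVP and allow for 1.6 kcal/mol: in eight of ten or more of these steps the sum lay that near the barrier at ωB97M-V/def2-TZVP. Left as it stands, this step's 84.2 kcal/mol at M06-2X/def2-TZVP lies 4.3 kcal/mol from its barrier at ωB97M-V/def2-TZVP; once the median is added the distance is 1.1 kcal/mol (the sum: 78.8 kcal/mol): within the allowance. This step is itself among the 127 steps counted.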